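`[BH3-:9][NH3+:1].Cc1ccc([N:8]=[CH2:7])cc1>>[BH2:9][NH2:1].Cc1ccc([NH:8][CH3:7])cc1`

`[BH3-:9][NH3+:1].Fc1cc(F)cc([N:8]=[CH2:7])c1>>[BH2:9][NH2:1].Fc1cc(F)cc([NH:8][CH3:7])c1`

The pair shown is made of two reactions of a single class: from left to right as drawn, a transfer of two hydrogens from an amine borane to an imine each time.

Both the 4-methylphenyl member and the 3,5-difluorophenyl member have the same amine borane on the left-hand side, with a formal negative charge on B9 and a formal positive charge on N1, and the same neutral molecule on the right-hand side, in which B9 and N1 each carry two hydrogens. Beside the amine borane stands an imine, with its terminal carbon C7 double-bonded to N8; the right-hand side holds a secondary amine in its place. The right-hand side has two bonds that the left-hand side lacks, H1-N8 and H9-C7. Two bonds of the left-hand side are gone, H1-N1 and B9-H9, and C7-N8 drops to a single bond. The one group changed is the aryl group, which stands directly on N8, an atom whose bonds change, on both sides of each reaction. In the 4-methylphenyl member its ring carries a methyl group para to the ring carbon bonded to N8. In the 3,5-difluorophenyl member the ring carries two fluorines, both meta to that carbon. These ring substituents stand further off, with the ring between them and N8.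

A reaction energy is, for both members, the difference between the separate, relaxed molecules of the two sides, left-hand side subtracted from right-hand side; in the solvent model no structure is relaxed again: reactants and products stand as optimised in the gas phase; two reaction energies within 1.0 kcal/mol of each other are too close to call; otherwise the more negative one is named as the lower; what is compared throughout is the electronic reaction energy at B3LYP-D3(BJ)/def2-SVP. For the reaction energy in the gas phase the calculation returns -35.0 kcal/mol for the 4-methylphenyl member and -37.5 kcal/mol for the 3,5-difluorophenyl member: the 3,5-difluorophenyl member is lower in reaction energy by 2.5 kcal/mol. Taken in a conductor-like polarizable continuum model of toluene, the reaction energy is -29.2 kcal/mol in the 4-methylphenyl member's case and -32.0 kcal/mol in the 3,5-difluorophenyl member's, so that the 3,5-difluorophenyl member lies 2.8 kcal/mol lower. The 3,5-difluorophenyl member's reaction energy less the 4-methylphenyl member's equals the energy of an exchange on paper, in which the 3,5-difluorophenyl member's reaction runs forwards and the 4-methylphenyl member's backwards. On going from the gas phase to the conductor-like model of toluene the reaction energy of the 4-methylphenyl member shifts by +5.8 kcal/mol, the one of the 3,5-difluorophenyl member by +5.5 kcal/mol; with its sign, the difference is -2.5 kcal/mol before and -2.8 kcal/mol after the change, 0.3 kcal/mol apart. In this class, where 151 pairs of 125 reactions are counted, 0.3 kcal/mol is the median size of a difference's change, 6.0 kcal/mol that of a reaction energy's shift; in eight pairs out of ten the change is 0.6 kcal/mol or less; a lower member is named in the gas phase in 95 pairs; in the conductor-like model of toluene that member stays lower in 93, gives way in none, and the call is too close in 2; that count includes this pair. Looking ahead to the next pair of this class, the difference in the conductor-like model of toluene can be put equal to the one in the gas phase, a rule that is off by 0.6 kcal/mol or less eight times out of ten; of the 95 ranked pairs the ranking survives in 93; one reaction energy alone shifts by 6.0 kcal/mol in the median, at least double the 0.3 kcal/mol of a difference; what is measured is the change of medium, not the error of the continuum model. For this pair the rule is off by 0.3 kcal/mol, a miss within the 0.6 kcal/mol that covers eight pairs in ten; and the 3,5-difluorophenyl member keeps the lower reaction energy from the gas phase to the conductor-like model of toluene.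

How often such an estimate holds was counted on some computed cases of the class; for further cases it may hold less often.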